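`CC(=O)c1cccc(-[c:7]2[n:2][s:4][c:1](=O)[o:5]2)c1>>CC(=O)c1cccc([C:7]#[N+:2][S-:4])c1.O=[C:1]=[O:5]`

`CCOc1cccc(-[c:7]2[n:2][s:4][c:1](=O)[o:5]2)c1>>CCOc1cccc([C:7]#[N+:2][S-:4])c1.O=[C:1]=[O:5]`

The two reactions drawn here belong to one class: read from left to right, each is a loss of carbon dioxide from a 1,3,4-oxathiazol-2-one to a nitrile sulfide.

One group is all that separates the two structures: where the acetyl member has an acetyl group on its benzene ring, the ethoxy member has an ethoxy group. The acetyl group is tied to the ring through its carbonyl carbon, the ethoxy group through its oxygen. Everything else in the drawings is alike.

Each reactant has a five-membered heterocycle on a benzene ring. Round the heterocycle run C7, N2, S4, C1 and O5, in that order. C7 is the carbon bonded to the benzene ring, and C1 is a carbonyl carbon with its own oxygen outside the heterocycle. The changed group stands meta to the benzene carbon that bears C7. It is on no atom whose bonds change and on no neighbour of one: it is further off, out on the benzene ring.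

In both members, two bonds break, C7-O5 and S4-C1, and the heterocycle opens into two fragments. No bond forms between atoms that were apart. C7-N2 rises to a triple bond. C1-O5 rises to a double bond. C1, O5 and the carbonyl oxygen make up carbon dioxide. The other product is an aryl nitrile sulfide, still carrying the acetyl or ethoxy group at the meta position: a chain of C7, N2 and S4 that ends in sulfur, with a formal plus charge on N2 and a formal minus charge on S4.

The zero of both barriers is the reactant at its lowest located minimum; which barrier is the lower is said only for gaps over 1.0 kcal/mol; the energies in both media rest on the geometries optimised in the gas phase; all barriers here are electronic energies from one level, B3LYP-D3(BJ)/def2-SVP.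

In the gas phase the barrier is 34.7 kcal/mol for the acetyl member and 33.1 kcal/mol for the ethoxy member: the two lie 1.6 kcal/mol apart, and the ethoxy member has the lower barrier.

In a conductor-like polarizable continuum model of toluene, the acetyl member has a barrier of 34.0 kcal/mol and the ethoxy member one of 32.6 kcal/mol; the gap is 1.4 kcal/mol, and the lower barrier is the ethoxy member's.

Set against the gas phase, the conductor-like model of toluene moves the acetyl member's barrier by -0.7 kcal/mol and the ethoxy member's by -0.5 kcal/mol; the gap, the ethoxy member's barrier less the acetyl member's, goes from -1.6 kcal/mol to -1.4 kcal/mol: a move of 0.2 kcal/mol.

Taking the counted pairs of the class together, 189 pairs of 157 reactions, the median size of a barrier's move is 0.5 kcal/mol, that of a gap's move 0.3 kcal/mol; 0.6 kcal/mol or less holds for eight of ten gaps; of the 73 pairs whose gap is called in the gas phase, the order is kept in the conductor-like model of toluene by 63, turned round by none and too close to call for 10; this pair is one of those counted.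

Turning to a further pair of the class, take the gap in the gas phase as the estimate of the gap in the conductor-like model of toluene, usually to within 0.6 kcal/mol; against a gap's 0.3 kcal/mol, a barrier's own median move is 0.5 kcal/mol: more, but not twice as much; the 0.6 kcal/mol comes from the spread of the gaps' moves and holds nothing of the error of the continuum model.

This pair's own move of the gap, 0.2 kcal/mol, lies within the 0.6 kcal/mol of eight in ten; and the order stands: the lower barrier is the ethoxy member's in the gas phase and in the conductor-like model of toluene.

How often such an estimate holds was counted on some computed cases of the class; for further cases it may hold less often.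

The gas-phase barriers are better taken from ωB97M-V/def2-TZVP, which on the same geometries gives 42.3 kcal/mol for the acetyl member and 40.3 kcal/mol for the ethoxy member.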